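The forecaster pictured a three-atom dipole and a polarised carbon-carbon double bond on first sight of the two structures. The step as drawn runs `COC[N:2]=[N+:4]=[N-:3].C[C:7](C)=[CH:6][N+](=O)[O-]>>COC[N:2]1[N:4]=[N:3][C:7](C)(C)[C@H:6]1[N+](=O)[O-]`.

As drawn, from left to right, this step is a 1,3-dipolar cycloaddition of an azide to an alkene.

Partner A is `COC[N:2]=[N+:4]=[N-:3]`, which bears N2, N3 and N4, and partner B is `C[C:7](C)=[CH:6][N+](=O)[O-]`, which bears C6 and C7.

Which bonds must change? N4 stands in the middle of the nitrogen chain, with N2 and N3 at its ends. C6 bears the nitro group and C7 bears two methyl groups. Two bonds form, N2-C6 and N3-C7, and a ring of five atoms closes. C6-C7 drops to a single bond, and so does N2-N4.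

How hard should this be? The forecaster reasoned that the azide must bend and give up its stabilisation on the way to the ring. It reasoned that the new quaternary centre at C7 would raise the cost further. It argued that the pairing of N2 with C6 would miss the favoured orbital match. It judged the barrier from these three costs.

What should the transition state look like? The forecaster reasoned that the two methyl groups would make approach to C7 demanding, so that the slender terminal N3 should form the more advanced bond. N2-C6 was expected to lag and stay longer than N3-C7. The forecaster expected a central transition state with both forming bonds still long.

Now the geometry of the saddle point, which has a single imaginary frequency of 401i cm-1. Along the path, along the path the bonds change in one stage.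

The bond to the nitro-bearing carbon comes to an N2-C6 distance of 2.09 Å at the transition state. The forecast of 2.40 Å for N2-C6 was 0.31 Å too long.

The bond to the carbon with the two methyl groups comes to an N3-C7 distance of 2.07 Å. The forecast of 2.12 Å for N3-C7 was 0.05 Å too long, which counts as a hit. The finished ring has an N2-C6 distance of 1.42 Å at the product end of the path and an N3-C7 distance of 1.49 Å.

By bond order is meant the Wiberg bond order in the IAO basis, by charge the IAO charge, at B3LYP-D3(BJ)/def2-SVP. How far, then, has the electronic change come? The forming bonds stand at a bond order of 0.35 for N2-C6 at the transition state and a bond order of 0.39 for N3-C7. The bonds of the two partners show a bond order of 1.42 for N2-N4, a bond order of 1.40 for C6-C7 and a bond order of 2.07 for N4-N3. N2-C6 has made 33% of its change in bond order, and N3-C7 has made 41% of its change in bond order. The two forming bonds have made 37% of their change in bond order on average, and the calculation adds a synchronicity of 0.90 at the transition state. The blind forecast that the transition state would be central does not hold: the transition state is early.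

What does the step cost in energy? The level is ωB97M-V/def2-TZVP//B3LYP-D3(BJ)/def2-SVP in the gas phase and the energies are given in electronic energy, unless something else is named; a barrier is counted from the complex of the two partners. Between the two ends of the path lies a reaction energy in electronic energy between the minima at the two ends of the path at ωB97M-V/def2-TZVP//B3LYP-D3(BJ)/def2-SVP in the gas phase that comes to -27.9 kcal/mol.

Reaching the saddle point takes 25.2 kcal/mol of electronic energy to distort partner A into its transition-state shape at B3LYP-D3(BJ)/def2-SVP in the gas phase. The other molecule needs 11.2 kcal/mol of electronic energy to distort partner B into its transition-state shape at B3LYP-D3(BJ)/def2-SVP in the gas phase. Set against these stands an electronic interaction energy of -21.3 kcal/mol between the two distorted partners at the transition state at B3LYP-D3(BJ)/def2-SVP in the gas phase. The 25.2 kcal/mol of electronic energy to distort partner A, the 11.2 kcal/mol of electronic energy to distort partner B and the electronic interaction energy of -21.3 kcal/mol between them add up to the barrier of 15.1 kcal/mol in electronic energy above the separated molecules at B3LYP-D3(BJ)/def2-SVP in the gas phase.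

How high is the climb from the complex? The calculation arrives at a barrier in electronic energy above the complex of the two partners at ωB97M-V/def2-TZVP//B3LYP-D3(BJ)/def2-SVP in the gas phase that comes to 27.2 kcal/mol. The blind forecast of 20.0 kcal/mol for the barrier in electronic energy above the complex of the two partners at ωB97M-V/def2-TZVP//B3LYP-D3(BJ)/def2-SVP in the gas phase was 7.2 kcal/mol too low.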